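One bond to make, one to break in `C[Si:9](C)(C)[C:4](c1ccco1)=[O:2]>>C[Si:9](C)(C)[O:2][C:4]c1ccco1`: Si9-O2 forms and Si9-C4 breaks. Both bonds belong to the same silicon, and C4 and O2 are directly bonded in the reactant, so Si9 travels between two neighbouring atoms. Note to myself on the reactant: it is a neutral carbonyl compound with C4 as the carbonyl carbon. C4 has three neighbours: O2 through the double bond, Si9, and a carbon of a furan ring. Si9 carries three methyl groups, a trimethylsilyl group on the carbonyl carbon. The furan is a five-membered ring of four carbons and one oxygen. The ring carbon that holds the carbonyl group stands right next to the ring oxygen. O2 has no neighbour apart from C4, and neither C4 nor O2 bears a hydrogen. The product is a silyl ether at O2 whose other end is a bare carbon: C4-O2 drops to a single bond, O2 now bears silicon and C4, and C4 bears just O2 and the furan carbon, a neutral two-coordinate carbene centre. For this reaction's class there is a card (a summary in numbers, counted over reactions of one class), made from 48 reactions that we computed ourselves; as drawn, each is a 1,2-shift of silicon from carbon to oxygen in an acylsilane; these reactions all start from an acylsilane with three hydrogens or three methyl groups on silicon, or an acetylsilane with two hydrogens and a carbon group on silicon. A barrier counts from the minimum at the reactant end of the path; all energies are electronic, at ωB97M-V/def2-TZVP//B3LYP-D3(BJ)/def2-SVP in the gas phase. From 27.7 kcal/mol to 30.5 kcal/mol run the middle eight tenths of the card's barriers; the median of all is 29.3 kcal/mol. On its own members, one left out at a time, the card's estimate errs by 0.9 kcal/mol on the mean and stays within two kcal/mol for 85% of them. This reaction's own estimate, made without it, is 29.3 kcal/mol. 27.9 kcal/mol is the barrier from this reaction's own calculation. Held against the range that eight in ten of the card's barriers fill, this barrier lies inside it. 1.4 kcal/mol too high: so the estimate came out, a miss larger than the card's mean error of 0.9 kcal/mol. At the saddle point, for Si9-O2 eight of ten of the card's reactions have 1.81 Å to 1.89 Å, the card estimates 1.84 Å, and the calculation gives 1.90 Å; for Si9-C4 eight of ten of the card's reactions have 2.04 Å to 2.09 Å, the card estimates 2.06 Å, and the calculation gives 2.00 Å.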